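The groups at the reacting atoms can be read off the step as drawn: `FC(F)(F)[C:9]1=[C:5](c2cccc(Cl)c2)[CH2:4][N:6]=[N:8][CH2:1]1>>FC(F)(F)[C:9]([C:5](c1cccc(Cl)c1)=[CH2:4])=[CH2:1].[N:6]#[N:8]`. As drawn, from left to right, this step is a retro-Diels-Alder loss of dinitrogen from a 3,6-dihydropyridazine to a diene. The reactant carries two substituents, both on the carbon-carbon double bond C5-C9. C9 bears the trifluoromethyl group, and C5 bears a chlorophenyl ring, with the chlorine meta to the aryl carbon attached to C5. C4 and C1, the two carbons bonded to nitrogen, are plain methylene carbons: each bears two hydrogens and no further substituent. C4 stands next to C5, the carbon with the aryl group, and C1 stands next to C9, the carbon with the trifluoromethyl group. The two methylene ends therefore differ in their neighbours. N6 and N8 are joined by a double bond, and each nitrogen has one carbon partner: N6 is bonded to C4, and N8 to C1. The ring as drawn has six members, running C1, C9, C5, C4, N6, N8 and back to C1.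

Two bonds break in this step, C4-N6 and C1-N8, and the ring opens. No new bond appears between atoms that were unbonded; the remaining changes are changes of order. C4-C5 rises to a double bond, C9-C1 rises to a double bond, C5-C9 drops to a single bond, and N8-N6 rises to a triple bond. The chain C4, C5, C9, C1 leaves as an open diene with a methylene carbon at each end, and N6 and N8 leave as dinitrogen.

Counted from the reactant at its lowest located minimum: electronic energies, gas phase, geometries from B3LYP-D3(BJ)/def2-SVP throughout. 10.6 kcal/mol at B3LYP-D3(BJ)/def2-SVP, 8.8 kcal/mol at B3LYP-D3(BJ)/def2-TZVP: this step's barrier moves by -1.8 kcal/mol between the two. Of its class 326 steps are computed alike: for them that move has a median of -1.7 kcal/mol, and eight of ten lie between -2.0 kcal/mol and -1.2 kcal/mol: this step lies inside that span. What to allow for on a next step of this class computed alike: 0.5 kcal/mol around the barrier at B3LYP-D3(BJ)/def2-SVP with the class's median added, as in eight of ten or more of these steps. On this step itself 10.6 kcal/mol with the median added gives 8.9 kcal/mol, 0.1 kcal/mol from the 8.8 kcal/mol at B3LYP-D3(BJ)/def2-TZVP: within that allowance.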